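Each reacting carbon of this step bears an amino group, a hydroxyl group and a doubly bonded oxygen; the two reactants are one and the same molecule, `NC(=O)O`. The reaction as drawn is `N[C:3](O)=[O:6].O=[C:2](O)[NH2:1]>>N[C:3](O)([O:6][C:2](=O)O)[NH2:1]`. A class means here the same pattern of bonds that form, break or change their order, between the same elements; its members are steps of two public data sets, computed anew.

The labels give the two copies of the molecule different roles. In the copy on the left, C3 is the reacting carbon and O6 is its doubly bonded oxygen; the amino group and the hydroxyl group on C3 carry no labels of their own and keep their bonds to it. In the copy on the right, C2 is the reacting carbon and N1 is the nitrogen of its amino group; the doubly bonded oxygen and the hydroxyl group on C2 likewise keep their bonds. The reacting atoms are thus C3 and O6 from one copy, C2 and N1 from the other. Neither reactant holds a ring as drawn, and neither carries a formal charge. Two bonds form between the copies: C3-N1 forms, and O6-C2 forms. One bond breaks: C2-N1 breaks. C3-O6 drops to a single bond. No bond to hydrogen stands among the changes. At the saddle point the reacting atoms form a ring of four atoms, with C3, N1, C2 and O6 around it.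

The product is one open-chain molecule, `N[C:3]([NH2:1])(O)[O:6][C:2](=O)O`, in which O6 now bridges C3 and C2. C3 bears two amino groups, a hydroxyl group and O6, while C2 bears O6, a doubly bonded oxygen and a hydroxyl group.

Gas phase, electronic energies, barriers from the separated molecules; the geometries come from B3LYP-D3(BJ)/def2-SVP. Between M06-2X/def2-TZVP and ωB97M-V/def2-TZVP this step's barrier moves by -1.0 kcal/mol: from 57.9 kcal/mol to 56.9 kcal/mol. The class's own record, 121 steps computed alike: a median move of -1.0 kcal/mol, eight of ten from -2.4 kcal/mol to -0.1 kcal/mol: this step lies inside that span. The barrier at M06-2X/def2-TZVP with the class's median added came within 1.4 kcal/mol of the barrier at ωB97M-V/def2-TZVP in eight of ten or more of these steps: allow for as much on a next step of the class. On this step itself 57.9 kcal/mol with the median added gives 56.9 kcal/mol, 0.0 kcal/mol from the 56.9 kcal/mol at ωB97M-V/def2-TZVP: within that allowance; without the median added the miss is 1.0 kcal/mol; this step is one of the 121 steps counted.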